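`CC#[C-:4].C[C:9](=[O:1])/[CH:5]=[CH:6]/C(F)(F)F`

We have one bond to make, C4-C6, and the drawing breaks none: `CC#[C-:4].C[C:9](=[O:1])/[CH:5]=[CH:6]/C(F)(F)F>>CC#[C:4][C@H:6](C(F)(F)F)/[CH:5]=[C:9](/C)[O-:1]`. Let us read the two sides slowly. On the left, C4 is the end carbon of a three-carbon chain with a triple bond, and it carries the formal negative charge. In the other partner, O1 is double-bonded to C9, C9 also carries a methyl group, C5 and C6 share a double bond, and C6 carries the trifluoromethyl group and one hydrogen. C5 stands between C6 and C9, and it is bonded to one hydrogen.

On the right, C4 is bonded to C6, the triple bond is still there, and the formal negative charge stands on O1. C6 there carries four different groups. No atom leaves either partner: every atom on the left stands again on the right. Three further bonds differ between the two sides. C6-C5 drops to a single bond. C5-C9 rises to a double bond. C9-O1 drops to a single bond. In the drawing, the formal negative charge goes from C4 to O1, and the atoms on the way between them are C6, C5 and C9.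

The step drawn here, read from left to right, is a conjugate addition to an unsaturated carbonyl compound.

Now we walk along the path from the reactant end to the product end, and we need our conventions on the board. What follows is electronic energy at B3LYP-D3(BJ)/ma-def2-SVP (with p functions on hydrogen) in a conductor-like polarizable continuum model of dimethyl sulfoxide wherever nothing else is named, with each barrier counted from the complex of the two partners; the geometries were optimised in that medium too. Bond orders are Wiberg bond orders in the IAO basis and charges are IAO charges.

Our eyes go to C4 and C6, the two atoms of the new bond. 2% into the stretch of the path in which the bonds change, the electronic energy at B3LYP-D3(BJ)/ma-def2-SVP (with p functions on hydrogen) in a conductor-like polarizable continuum model of dimethyl sulfoxide stands at 5.1 kcal/mol above the complex of the two partners; C4-C6 is 2.92 Å long (bond order 0.06).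

Where does the transition state lie? The transition state comes at 33% of the stretch of the path in which the bonds change. And how far has the bond change come at that saddle point? Judged by how far the bond change has come at the transition state, 17% (under 40% early, over 60% late), the transition state is early; the per cent of the stretch says where it lies on the way, which is another measure.

How high is that saddle point? The climb comes out as a 5.9 kcal/mol barrier in electronic energy above the complex of the two partners at B3LYP-D3(BJ)/ma-def2-SVP (with p functions on hydrogen) in a conductor-like polarizable continuum model of dimethyl sulfoxide. Beside it the calculation gives an 8.5 kcal/mol barrier in electronic energy above the complex of the two partners at ωB97M-V/def2-TZVP//B3LYP-D3(BJ)/ma-def2-SVP (with p functions on hydrogen) in a conductor-like polarizable continuum model of dimethyl sulfoxide. The path runs in one stage.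

Where on the stretch does C4-C6 stand half changed? C4-C6 is half changed at 63% of the stretch of the path in which the bonds change.

We read the distance between C4 and C6 once more. 74% into the stretch of the path in which the bonds change, the electronic energy at B3LYP-D3(BJ)/ma-def2-SVP (with p functions on hydrogen) in a conductor-like polarizable continuum model of dimethyl sulfoxide stands at 3.0 kcal/mol below the complex of the two partners; C4-C6 is 1.93 Å long (bond order 0.69). At 74% of that stretch the path is not yet at its end: the energy there lies 32.8 kcal/mol above the minimum at the product end of the path. The calculation finds a reaction energy in electronic energy between the minima at the two ends of the path at B3LYP-D3(BJ)/ma-def2-SVP (with p functions on hydrogen) in a conductor-like polarizable continuum model of dimethyl sulfoxide that comes to -35.8 kcal/mol.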